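The ring of atoms in which the bonds change is where I start, in this reaction: `CO[C@H]1C[C@H:1]1[OH:6]>>CO[C@H]1C[C:1]1=[O:6].[H][H]`. Sorted by what happens to the bonds, this step stands with steps that start from one molecule, from two public data sets, recomputed at one level, in which likewise a hydrogen-hydrogen bond forms, a carbon-hydrogen bond breaks, a hydrogen-oxygen bond breaks and a carbon-oxygen single bond becomes a double bond. The sorting looks at the changing bonds and at which of them share an atom, at nothing beyond in the molecule; the members hold up to 9 non-hydrogen atoms. On the page, a secondary alcohol becomes a ketone, and hydrogen is the other product. The starting material, `CO[C@H]1C[C@H:1]1[OH:6]`, is a methoxycyclopropanol: a three-membered carbon ring with a hydroxyl group on one ring carbon, a methoxy group on the next, and a methylene as the third. The reacting carbon is C1, the ring carbon with the hydroxyl group. Besides H1 and O6 it has two ring bonds, one to the methylene and one to the carbon with the methoxy group. O6 is bonded to C1 and to H6. The two hydrogens that end up bonded to each other start on different atoms of the one molecule, H1 on carbon and H6 on oxygen. At the saddle point the reacting atoms C1, O6, H6 and H1 form a ring of four atoms. C1-H1 breaks and O6-H6 breaks in the same step. H1-H6 forms, giving `[H][H]`. C1-O6 rises to a double bond. What is new in `CO[C@H]1C[C:1]1=[O:6]` is the ketone group on the three-membered ring: C1 bears no hydrogen now, and O6 is a carbonyl oxygen with no hydrogen on it. B3LYP-D3(BJ)/def2-SVP for energies, geometries and harmonic frequencies alike, an ideal gas at 298.15 K and 1 atm; in this class one molecule passes through the saddle point, and barriers count from the minimum at the reactant end of the path. To the electronic barrier are added the changes in zero-point energy and thermal enthalpy and the entropy term, which is minus the temperature times the change in entropy. This step's barrier is 99.0 kcal/mol in electronic energy and 92.3 kcal/mol in free energy: a correction of -6.7 kcal/mol. -0.2 kcal/mol is the entropy term by itself: translation and nearly all rotation of the single molecule carry through to the saddle point unchanged. In the 102 steps counted for this class the median correction is -5.9 kcal/mol, four in five from -6.9 kcal/mol to -5.4 kcal/mol; this step's correction lies inside that range. With only the electronic barrier of a further step in hand: take off 5.9 kcal/mol, keep 1.0 kcal/mol as margin; at least four of five counted steps lay inside. Applied here the rule yields 93.1 kcal/mol, the calculation 92.3 kcal/mol; that leaves 0.8 kcal/mol, which is inside the margin.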